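Start with what sits where. In `CC[C:2]#[N+:1][O-:3]` the chain runs C2, N1, O3: an ethyl group hangs on C2, N1 carries the formal plus charge, and O3 carries the formal minus charge and nothing else. In `CC[C:5](C)=[CH2:7]` the double bond is C5-C7. C5 bears a methyl and an ethyl group, and C7 is a bare methylene end. So one partner offers two ends, C2 and O3, and the other offers two carbons that look nothing alike, one with two alkyl groups and one with none.

That gives a fork with two ways to pair the ends. Each way closes a ring of five atoms, and in each C5-C7 drops to a single bond and N1-C2 drops from a triple to a double bond. One way is the substituted carbon at carbon path, `CC[C:2]#[N+:1][O-:3].CC[C:5](C)=[CH2:7]>>CC[C:2]1=[N:1][O:3][CH2:7][C@:5]1(C)CC`. Here C2-C5 and O3-C7 form, which leaves C5 with its methyl and ethyl groups bonded to C2 in `CCC1=NOC[C@]1(C)CC`. The other way is the substituted carbon at oxygen path, `CC[C:2]#[N+:1][O-:3].CC[C:5](C)=[CH2:7]>>CC[C:2]1=[N:1][O:3][C@@:5](C)(CC)[CH2:7]1`. Here C2-C7 and O3-C5 form, and C5 is bonded to O3 in `CCC1=NO[C@@](C)(CC)C1`.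

From the structures alone, what should separate the two? The forecaster reasoned that the alkyl groups on C5 would push electron density toward C7 and that the largest frontier coefficient of the alkene would then sit there. The forecaster thought that C2 would be the electrophilic end of the dipole, with the larger coefficient on its side. The forecaster argued that matching the large coefficients would mean C2 bonding to C7 and O3 bonding to C5. It reasoned that the carbon-carbon bond would be the tighter of the two forming contacts and that the carbon-oxygen bond would stay longer. It judged that C5 with its two branches would press against C2 and its ethyl group on the other path. The small oxygen should take the branching with ease. The forecaster expected that the substituted carbon at oxygen path would have the lower barrier and that the other path would pay for both the mismatch and the tight contact.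

Unless something else is named, an energy here is an electronic energy at ωB97M-V/def2-TZVP on geometries from B3LYP-D3(BJ)/def2-SVP in the gas phase, and a barrier is counted from the separated molecules. The blind forecast that the substituted carbon at oxygen path would have the lower barrier holds: the barrier in electronic energy above the separated molecules at ωB97M-V/def2-TZVP//B3LYP-D3(BJ)/def2-SVP in the gas phase on the substituted carbon at oxygen path, 13.5 kcal/mol, is lower than that on the substituted carbon at carbon path, 18.0 kcal/mol. On the size of the gap, the blind forecast of 3.5 kcal/mol for the gap by which the substituted carbon at oxygen path would lie below the other, both barriers taken in electronic energy above the separated molecules at ωB97M-V/def2-TZVP//B3LYP-D3(BJ)/def2-SVP in the gas phase, came out 1.0 kcal/mol too small, which counts as a hit.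

Now each saddle point in turn. At both, the reacting atoms form a ring of five atoms, and each path has two forming bonds to follow. By bond order is meant the Wiberg bond order in the IAO basis, at B3LYP-D3(BJ)/def2-SVP.

On the substituted carbon at carbon path the optimised structure has 2.22 Å for C2-C5 and 2.28 Å for O3-C7 at the transition state of the substituted carbon at carbon path. On average the two forming bonds stand at 29% of their change in bond order, with a synchronicity of 0.92 at the transition state of the substituted carbon at carbon path.

On the substituted carbon at oxygen path the optimised structure has 2.21 Å for C2-C7 and 2.42 Å for O3-C5 at the transition state of the substituted carbon at oxygen path. On average the two forming bonds stand at 25% of their change in bond order, with a synchronicity of 0.82 at the transition state of the substituted carbon at oxygen path.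

Back to the common zero: the barrier in electronic energy above the separated molecules at ωB97M-V/def2-TZVP//B3LYP-D3(BJ)/def2-SVP in the gas phase of the substituted carbon at carbon path lies 4.5 kcal/mol above that of the substituted carbon at oxygen path. The substituted carbon at oxygen path is favoured over the substituted carbon at carbon path, of the paths computed.

Then the saddle points side by side. How far have the forming bonds come, path against path? The mean share of their change in bond order that the two forming bonds have made at the transition state of the substituted carbon at oxygen path, 25%, and that at the transition state of the substituted carbon at carbon path, 29%, are about the same. How evenly do they move? The synchronicity at the transition state of the substituted carbon at carbon path, 0.92, is larger than that at the transition state of the substituted carbon at oxygen path, 0.82. Where on the path do the saddle points stand? The transition state is early in both paths.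

And the products? The reaction energy in electronic energy between the separate, relaxed molecules of the two sides at ωB97M-V/def2-TZVP//B3LYP-D3(BJ)/def2-SVP in the gas phase on the substituted carbon at oxygen path, -51.6 kcal/mol, is lower than that on the substituted carbon at carbon path, -47.1 kcal/mol.

One check remains, on the energies from the geometry calculation itself: the barrier in electronic energy above the separated molecules at B3LYP-D3(BJ)/def2-SVP in the gas phase on the substituted carbon at oxygen path, 8.8 kcal/mol, is lower than that on the substituted carbon at carbon path, 13.2 kcal/mol.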